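`FC(F)(F)/[C:1]([CH:5]=[CH2:7])=[CH:9]\COC/[CH:6]=[CH:3]/C(F)(F)F`

A trifluoromethyl group sits on C1 and a second one on C3, while C7 is a terminal methylene carbon and C5 is the CH between C1 and C7. C9 and C6 each bear a methylene of the tether, and those two methylenes meet at an ether oxygen. The reaction as drawn is `FC(F)(F)/[C:1]([CH:5]=[CH2:7])=[CH:9]\COC/[CH:6]=[CH:3]/C(F)(F)F>>FC(F)(F)[C:1]1=[CH:5][CH2:7][C@H:3](C(F)(F)F)[C@H:6]2COC[C@H:9]12`. The step drawn here, read from left to right, is an intramolecular Diels-Alder reaction. Two bonds form, C7-C3 and C9-C6. The drawn product holds a six-membered carbocycle fused to a five-membered ring that contains the oxygen. In the drawn product C5-C1 rises to a double bond, and C7-C5, C1-C9 and C3-C6 each drop to a single bond. The ring fusion at the saddle point is trans.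

From the structures one would expect the tether to hold C9 and C6 close together, so C9-C6 should change before C7-C3. The forecaster reasoned that C7-C3 would be the distal, less constrained bond, so that it should lag behind. The forecaster expected both bonds to form in a single concerted event, with one transition state and no intermediate. The forecaster judged that the transition state would be central, neither very early nor very late. The forecaster thought the trifluoromethyl group on C1 would make the diene a poorer partner. It reasoned that the short tether and both trifluoromethyl groups would push the barrier above that of a simple cycloaddition.

For the energies, barriers are counted from the minimum at the reactant end of the path; unless something else is named they are given in electronic energy, in the gas phase, at B3LYP-D3(BJ)/def2-SVP. By bond order is meant the Wiberg bond order in the IAO basis, by charge the IAO charge. The bonds to look at are C7-C3 and C9-C6: at 25% of the stretch of the path in which the bonds change the electronic energy at B3LYP-D3(BJ)/def2-SVP in the gas phase is 12.3 kcal/mol above the minimum at the reactant end of the path, with C7-C3 at 2.64 Å (bond order 0.11), C9-C6 at 2.40 Å (0.14). Where does the transition state lie? The transition state comes at 45% of the stretch of the path in which the bonds change. The blind forecast that the transition state would be central does not hold: judged by how far the bond changes have come, the transition state is early. The climb comes out as a barrier in electronic energy above the minimum at the reactant end of the path at B3LYP-D3(BJ)/def2-SVP in the gas phase that comes to 15.2 kcal/mol. Beside it stands a barrier in electronic energy above the minimum at the reactant end of the path at ωB97M-V/def2-TZVP//B3LYP-D3(BJ)/def2-SVP in the gas phase that comes to 19.7 kcal/mol. On the height of the climb, the blind forecast of 26.0 kcal/mol for the barrier in electronic energy above the minimum at the reactant end of the path at B3LYP-D3(BJ)/def2-SVP in the gas phase came out 10.8 kcal/mol too high. Do C7-C3 and C9-C6 change together or one after the other? C7-C3 is half changed at 58% of the stretch of the path in which the bonds change, and C9-C6 is half changed at 56% of that stretch. Concerning the sequence, the blind forecast that C9-C6 would change before C7-C3 along the path stays open: the calculation does not settle it. The forecast that the path would run in one stage holds: along the path the bonds change in one stage. Then C7-C3 and C9-C6 once again: at 76% of the stretch of the path in which the bonds change the electronic energy at B3LYP-D3(BJ)/def2-SVP in the gas phase is 2.5 kcal/mol below the minimum at the reactant end of the path, with C7-C3 at 2.02 Å (bond order 0.75), C9-C6 at 1.80 Å (0.79). At 76% of that stretch the path is not yet at its end: the energy there lies 40.7 kcal/mol above the minimum at the product end of the path. The calculation gives a reaction energy of -43.2 kcal/mol in electronic energy between the minima at the two ends of the path at B3LYP-D3(BJ)/def2-SVP in the gas phase.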